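Read as drawn, the starting diene `C=[C:6]([CH:1]=O)/[C:9](N)=[CH:7]\C` carries a formyl group, whose carbon is C1, on C6. C6 also holds a terminal methylene group and is joined to C9. C9 bears the amino group and is doubly bonded to C7, which holds a methyl group and one hydrogen. The starting structure has no stereocentre.

Both paths make the same changes. C1-C7 forms and C6-C1 breaks, so the formyl group moves from C6 to C7. C9-C6 rises to a double bond and C9-C7 drops to a single bond. C6 thereby becomes the middle carbon of an allene, and C7 becomes a carbon with four different substituents. In each case the reacting atoms C1, C6, C9 and C7 form a ring of four atoms at the transition state. The paths are one and the same reaction, with the product written differently: path 1 ends at `C=[C:6]=[C:9](N)[CH:7](C)[CH:1]=O`, with the configuration at C7 left open, and path 2 ends at `C=C=C(N)[C@@H](C)C=O`, with that configuration specified. The reaction gives both enantiomers, and any gap between the paths' numbers comes only from the shapes of the structures computed, not from the hand or stereo mark drawn.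

From the structures alone, the forecaster reasoned that nothing in the reacting atoms, the substituents or the changing bonds could tell the two paths apart. It reasoned that the starting diene is achiral, so that the formyl carbon could reach C7 from either of two mirror-related sides. The forecaster concluded that the two transition states would be either identical or mirror images of one another, and that their electronic energies should then coincide. Any remaining difference was expected to come only from a different conformational choice along the way, and it was expected to be lost in the noise of the optimisation.

As to the convention for the energies, what follows is electronic energy at ωB97M-V/def2-TZVP on geometries from B3LYP-D3(BJ)/def2-SVP in the gas phase wherever nothing else is named, with each barrier counted from the minimum at the reactant end of the path. On the two barriers, the blind forecast that the two barriers would come out about the same holds: the barrier in electronic energy above the minimum at the reactant end of the path at ωB97M-V/def2-TZVP//B3LYP-D3(BJ)/def2-SVP in the gas phase on path 1, 56.9 kcal/mol, and that on path 2, 56.9 kcal/mol, are about the same. Stated as a gap, the barrier in electronic energy above the minimum at the reactant end of the path at ωB97M-V/def2-TZVP//B3LYP-D3(BJ)/def2-SVP in the gas phase of path 2 and that of path 1 lie 0.0 kcal/mol apart, which counts as about the same. Since path 1 and path 2 are the same reaction, there is no winner to name.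

The product side is treated in the same way: the reaction energy in electronic energy between the minima at the two ends of the path at ωB97M-V/def2-TZVP//B3LYP-D3(BJ)/def2-SVP in the gas phase on path 1, 14.5 kcal/mol, and that on path 2, 14.5 kcal/mol, are about the same.

What remains is the shape of each saddle point. For the terms used below, by bond order is meant the Wiberg bond order in the IAO basis, at B3LYP-D3(BJ)/def2-SVP. In the calculation the transition state is central in both paths. Within the ring of four atoms, C1-C7 is further along than C6-C1 at the transition state of path 1, and at the transition state of path 2, C6-C1 is less advanced than C1-C7. Set side by side, the two paths are about the same in the mean share of their change in bond order that the two forming and breaking bonds have made, the share of its change in bond order that C1-C7 has made, the share of its change in bond order that C6-C1 has made and the synchronicity, all at the transition state.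

The geometries' own level offers one more view of each path. Path 1 has a barrier of 55.6 kcal/mol in electronic energy above the minimum at the reactant end of the path at B3LYP-D3(BJ)/def2-SVP in the gas phase on path 1. Path 2 has a barrier of 55.6 kcal/mol in electronic energy above the minimum at the reactant end of the path at B3LYP-D3(BJ)/def2-SVP in the gas phase on path 2.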